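We begin with the ring of five reacting atoms in which the bonds change, and for that we need the two molecules that supply them: `C[C:2](C)=[N+:1]=[N-:5]` and `C[C:3]#[C:9]C1CCC1`. Three atoms of the ring come from the one molecule and two from the other. In the one, C2 carries two methyl groups and is double-bonded to N1, and N1 is joined to the end nitrogen, N5. In the other, a triple bond joins C3, which carries a methyl group, to C9, which carries the cyclobutyl ring. Each way of closing the ring has to bring C2 to one end of the triple bond and N5 to the other. The two ends of that triple bond differ, and there lies the fork.

We draw one way on the board: `C[C:2](C)=[N+:1]=[N-:5].C[C:3]#[C:9]C1CCC1>>C[C:2]1(C)[N:1]=[N:5][C:9](C2CCC2)=[C:3]1C`. We call this way path 1. C2-C3 forms, N5-C9 forms, and C2-N1 drops to a single bond. The carbon with the methyl group ends up bonded to C2, and the carbon with the cyclobutyl ring ends up bonded to N5.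

Beside it we draw the other way: `C[C:2](C)=[N+:1]=[N-:5].C[C:3]#[C:9]C1CCC1>>C[C:2]1(C)[N:1]=[N:5][C:3](C)=[C:9]1C1CCC1`. We call this way path 2. C2-C9 forms, N5-C3 forms, and C2-N1 again drops to a single bond. Here the two substituted carbons have traded partners. On both paths two bonds form, and the bond between C3 and C9 is triple in the reactant and double in the product.

Three questions now stand open. What distances do the reacting atoms show at each saddle point? How high is each barrier? And what tells the two transition states apart?

One convention goes on the board at this point: the charges are IAO charges and the bond orders are of Wiberg's kind, in the IAO basis, at B3LYP-D3(BJ)/def2-SVP.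

Which distances does path 1 show at its saddle point? The optimised structure has 2.31 Å for C2-C3 and 2.30 Å for N5-C9 at the transition state of path 1. And path 2? There the calculation finds 2.31 Å for C2-C9 and 2.30 Å for N5-C3 at the transition state of path 2. As for the position along each path, the transition state is early in both paths.

Now the heights, and a word on how we count them: the setting, unless another is named: electronic energy, ωB97M-V/def2-TZVP//B3LYP-D3(BJ)/def2-SVP, the gas phase, with a barrier measured from the separated molecules. Both paths leave from the same two molecules, and each has its barrier: the barrier in electronic energy above the separated molecules at ωB97M-V/def2-TZVP//B3LYP-D3(BJ)/def2-SVP in the gas phase on path 2, 15.2 kcal/mol, and that on path 1, 15.0 kcal/mol, are about the same. Set side by side, the barrier in electronic energy above the separated molecules at ωB97M-V/def2-TZVP//B3LYP-D3(BJ)/def2-SVP in the gas phase of path 1 and that of path 2 lie 0.2 kcal/mol apart, which counts as about the same. For the verdict, path 1 and path 2 lie too close to name a winner.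

What sets the two transition states apart? We look at the charges, beginning with the molecule that brings C2 and N5: the two paths are about the same in the charge on C2 and the charge on N5, all at the transition state. The two ends of the triple bond remain, and these are the atoms that swap partners at the fork. We write down C3 with a charge of -0.10 e at the transition state of path 1 and C9 with a charge of -0.08 e. Beside these we write C9 with a charge of -0.11 e at the transition state of path 2 and C3 with a charge of -0.07 e.

Past the saddle points lie the two ring products, `CC1=C(C2CCC2)N=NC1(C)C` and `CC1=C(C2CCC2)C(C)(C)N=N1`. Each holds the cyclobutyl ring as drawn at the start. Between the two, the reaction energy in electronic energy between the separate, relaxed molecules of the two sides at ωB97M-V/def2-TZVP//B3LYP-D3(BJ)/def2-SVP in the gas phase on path 2, -58.7 kcal/mol, is higher than that on path 1, -60.4 kcal/mol.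

We close with a second pair of barriers: the barrier in electronic energy above the separated molecules at B3LYP-D3(BJ)/def2-SVP in the gas phase on path 2, 12.4 kcal/mol, and that on path 1, 12.3 kcal/mol, are about the same.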